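Let us start with what stands on the board: `Fc1cccc(-[c:5]2cc[c:6]([O:9][CH2:10][CH:7]=[CH2:8])[cH:2][cH:11]2)c1>>Fc1cccc([C:5]2=[CH:11][C@@H:2]([CH2:8][CH:7]=[CH2:10])[C:6](=[O:9])C=C2)c1`. We read the reactant around the ring atoms. C6 carries the ether oxygen O9, and O9 carries the allyl chain through C10, with C7 in the middle and C8 at the far end. C2 is the ring carbon next to C6, it bears a hydrogen, and the fluorophenyl ring sits on C5, across the ring from C6. In the product, C2 carries the allyl chain and C6 carries a ketone oxygen. We see that C2-C8 forms and O9-C10 breaks. C6-O9 rises to a double bond, C10-C7 rises to a double bond and C7-C8 drops to a single bond. As drawn, from left to right, this step is a Claisen-type [3,3]-sigmatropic rearrangement of an allyl vinyl or allyl aryl ether, sulfide or amine. The six-atom ring of the transition state we are looking at is a boat.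

What would one expect from these structures alone? The forecaster reasoned that the ring loses aromatic stabilization on the way to the dienone. It thought the new carbonyl and the trade of a carbon-oxygen single bond for a carbon-carbon single bond should repay that loss only in part. The forecaster expected the product to lie close to the reactant, slightly uphill. It judged that a rearrangement of this kind should be slow. The forecaster reasoned that a boat should lie above a chair because of eclipsing. That penalty would push the barrier further up.

Now we need an energy. Energies are given in electronic energy at ωB97M-V/def2-TZVP//B3LYP-D3(BJ)/def2-SVP in the gas phase, unless something else is named, and a barrier is counted from the reactant at its lowest located minimum. The calculation arrives at a barrier in electronic energy above the reactant at its lowest located minimum at ωB97M-V/def2-TZVP//B3LYP-D3(BJ)/def2-SVP in the gas phase that comes to 45.3 kcal/mol. As to the barrier, the blind forecast of 37.0 kcal/mol for the barrier in electronic energy above the reactant at its lowest located minimum at ωB97M-V/def2-TZVP//B3LYP-D3(BJ)/def2-SVP in the gas phase came out 8.3 kcal/mol too low.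

We now go through the kinds of energy, one at a time. Next on the board comes a barrier in electronic energy with zero-point energy above the reactant at its lowest located minimum at ωB97M-V/def2-TZVP//B3LYP-D3(BJ)/def2-SVP in the gas phase that comes to 43.5 kcal/mol. Then we write a barrier in enthalpy above the reactant at its lowest located minimum at ωB97M-V/def2-TZVP//B3LYP-D3(BJ)/def2-SVP in the gas phase that comes to 43.3 kcal/mol. The step after that brings a barrier in free energy (harmonic, 1 atm) above the reactant at its lowest located minimum at ωB97M-V/def2-TZVP//B3LYP-D3(BJ)/def2-SVP in the gas phase that comes to 44.1 kcal/mol. The treatment of low modes after Grimme places each vibration's entropy between that of a harmonic oscillator and that of a free rotor, closer to the rotor the softer the vibration, while zero-point energy and enthalpy stay harmonic. With that treatment we have a barrier in free energy (low modes after Grimme, 1 atm) above the reactant at its lowest located minimum at ωB97M-V/def2-TZVP//B3LYP-D3(BJ)/def2-SVP in the gas phase that comes to 43.9 kcal/mol. For the standard state, we note a barrier in free energy (harmonic, 1 M) above the reactant at its lowest located minimum at ωB97M-V/def2-TZVP//B3LYP-D3(BJ)/def2-SVP in the gas phase that comes to 44.1 kcal/mol and a barrier in free energy (low modes after Grimme, 1 M) above the reactant at its lowest located minimum at ωB97M-V/def2-TZVP//B3LYP-D3(BJ)/def2-SVP in the gas phase that comes to 43.9 kcal/mol.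

Now we keep the structures and change the method. Keeping the structures of the saddle point and of the minima on both sides as B3LYP-D3(BJ)/def2-SVP gave them, the barrier in electronic energy above the reactant at its lowest located minimum in the gas phase is 38.1 kcal/mol at B3LYP-D3(BJ)/def2-SVP, 36.5 kcal/mol at B3LYP-D3(BJ)/6-31G(d), 47.5 kcal/mol at M06-2X/6-31G(d) and 45.3 kcal/mol at ωB97M-V/def2-TZVP. Two of these we read as shifts. Set against B3LYP-D3(BJ)/def2-SVP, B3LYP-D3(BJ)/6-31G(d)//B3LYP-D3(BJ)/def2-SVP lowers the barrier, counted from the reactant at its lowest located minimum, by 1.6 kcal/mol, both in electronic energy in the gas phase. Set against B3LYP-D3(BJ)/def2-SVP, M06-2X/6-31G(d)//B3LYP-D3(BJ)/def2-SVP raises the barrier, counted from the reactant at its lowest located minimum, by 9.4 kcal/mol, both in electronic energy in the gas phase.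

Last come the continuum media. We begin with acetonitrile: going from the gas phase to a conductor-like polarizable continuum model of acetonitrile at B3LYP-D3(BJ)/def2-SVP, in electronic energy, lowers the barrier, counted from the reactant at its lowest located minimum, by 2.2 kcal/mol. Its second model follows: going from the gas phase to the SMD (solvation model based on density) continuum model of acetonitrile at B3LYP-D3(BJ)/def2-SVP, in electronic energy, lowers the barrier, counted from the reactant at its lowest located minimum, by 1.6 kcal/mol. For toluene, going from the gas phase to a conductor-like polarizable continuum model of toluene at B3LYP-D3(BJ)/def2-SVP, in electronic energy, lowers the barrier, counted from the reactant at its lowest located minimum, by 1.1 kcal/mol. And going from the gas phase to the SMD (solvation model based on density) continuum model of toluene at B3LYP-D3(BJ)/def2-SVP, in electronic energy, moves the barrier, counted from the reactant at its lowest located minimum, by 0.8 kcal/mol, which counts as about the same.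

So where does the step lead? The path ends at a reaction energy of 11.0 kcal/mol in electronic energy between the minima at the two ends of the path at ωB97M-V/def2-TZVP//B3LYP-D3(BJ)/def2-SVP in the gas phase. We also note a reaction energy of 12.6 kcal/mol in electronic energy between the minima at the two ends of the path at B3LYP-D3(BJ)/def2-SVP in the gas phase. We then write a reaction energy of 9.7 kcal/mol in electronic energy between the separate, relaxed molecules of the two sides at ωB97M-V/def2-TZVP//B3LYP-D3(BJ)/def2-SVP in the gas phase. The blind forecast of 3.0 kcal/mol for the reaction energy in electronic energy between the separate, relaxed molecules of the two sides at ωB97M-V/def2-TZVP//B3LYP-D3(BJ)/def2-SVP in the gas phase came out 6.7 kcal/mol too low.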